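For the substrate and the fluorobenzyl bromide in `N1C(C)(C)N(CC)c2cc(-n3c([nH]c4c3ccc[n:6]4)=O)ccc2C1=O.c1([CH2:3][Br:7])ccc(cc1)F>>c1c([CH2:3][n+:6]2cccc3n(c(=O)[nH]c23)-c2ccc3c(c2)N(C(C)(C)NC3=O)CC)ccc(c1)F.[Br-:7]`, how high is the barrier, and how long are N6-C3 and C3-Br7 at the saddle point?

The forecaster thought that N6 would attack C3 from the back and that bromide would leave from the opposite side. It reasoned that two neutral partners would become a cation and an anion with nothing around them to screen the charge, and it expected a late, strongly polar transition state. That separation of charge should push the barrier up. The forecaster reasoned that the benzene ring should delocalise the positive charge developing at C3 as that carbon flattened, and that this should loosen the transition state and lower the barrier compared with a simple methyl carbon. The forecaster judged that the para fluorine would matter little. It thought that N6 should be somewhat less nucleophilic beside the ring fusion with the electron-poor urea-type ring, though its lone pair should remain accessible. The large polar substrate and its carbonyl dipole might stabilise the charge separation somewhat. Contacts between the partners in the reactant would have to be partly given up at the saddle point, and that should raise the barrier. The forecaster concluded that these effects would net out in one figure for the barrier. It expected C3-Br7 to be stretched beyond its normal length and N6-C3 to be longer than the final bond, as would suit a loose benzylic centre.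

As drawn, N6 is a ring nitrogen of the substrate and carries no hydrogen. C3 is the methylene carbon of the fluorobenzyl bromide and bears Br7. In this step N6-C3 forms and C3-Br7 breaks, which leaves a cationic ring system beside bromide.

As drawn, the step is a substitution of halide by the ring nitrogen of a pyridine-type ring.

Both energies and geometries are those of a neural network potential, OrbMol v2.

The measure is gas-phase electronic energy, from the complex of both partners, unless noted.

Now the height. The step has a barrier that comes to 37.3 kcal/mol. The blind forecast of 23.0 kcal/mol for the barrier lies 14.3 kcal/mol under the calculated value. One starting conformer underlies the barrier.

Next comes the geometry of the saddle point. The three reacting atoms form an angle N6-C3-Br7 of 163° at the transition state. Wiberg bond orders and charges are from GFN2-xTB. The two changing bonds appear as N6-C3 with a bond order of 0.37 at the transition state and C3-Br7 with a bond order of 0.44. Between the partners, the substrate has given up charge at the transition state, and the fluorobenzyl bromide has taken up charge at the transition state.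

Last come the lengths. For the bond to bromine the two pictures give a C3-Br7 length of 1.96 Å at the reactant end of the path and a C3-Br7 distance of 2.59 Å at the transition state. The guess of 2.55 Å for C3-Br7 is 0.04 Å shorter than the calculated value. For the new bond the two pictures give an N6-C3 separation of 1.49 Å at the path's product end and an N6-C3 distance of 1.92 Å at the saddle. The guess of 2.02 Å for N6-C3 is 0.10 Å longer than the calculated value. The potential imitates ωB97M-V with def2-TZVPD.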